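`Cc1ccc2nc(Sc3ccc(Cl)cc3)c([CH:4]=[O:1])cc2c1.[IrH+:6]<-1<-2<-3<-45(<-[c]6([c-]1(C)[c]2([c]4([c]36C)C)C)C)<-[NH2:3]CC[N:5]5S(C)(=O)=O`

The quinoline core, its methyl group and its chlorophenyl sulfide substituent appear unchanged on both sides of the step, and the chelate ring that runs from Ir6 through N3 and a pair of methylene carbons to N5 stays intact. The chlorine remains on its benzene ring, and the sulfur still links that ring to the quinoline at the carbon beside the ring nitrogen. The step takes a quinoline carbaldehyde and an iridium hydride complex to the matching primary alcohol and the iridium complex without H6 and H3: `Cc1ccc2nc(Sc3ccc(Cl)cc3)c([CH:4]=[O:1])cc2c1.[IrH+:6]<-1<-2<-3<-45(<-[c]6([c-]1(C)[c]2([c]4([c]36C)C)C)C)<-[NH2:3]CC[N:5]5S(C)(=O)=O>>Cc1ccc2nc(Sc3ccc(Cl)cc3)c([CH2:4][OH:1])cc2c1.[Ir+:6]<-1<-2<-3<-45([N:5](S(=O)(C)=O)CC[NH:3]5)<-[c]5([c]4([c]1(C)[c-]3([c]52C)C)C)C`.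

Energies and geometries are those of a neural network potential, OrbMol v2. In the aldehyde, C4 sits on the quinoline ring next to the sulfur-bearing carbon and carries O1 and one hydrogen. The ligands of Ir6 at the start include pentamethylcyclopentadienyl and a mesylated ethylenediamine. H6 sits directly on Ir6 and H3 sits on N3, while N5 carries the sulfonyl group with its methyl group and its pair of oxygens. The change drawn is a transfer of two hydrogens, one from iridium and one from nitrogen, to a carbonyl group. In the drawing C4-H6 and O1-H3 form, and Ir6-H6 and N3-H3 break. The whole is neutral, as the charges drawn on the metal and on its ring cancel.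

The drawing leaves several matters open. Do the partners stay together or part company? The two drawn molecules form one complex at the start and at the end. How do the quinoline side of the aldehyde and the metal sit relative to each other? The aromatic ring on C4 points away from the ring ligand of Ir6, and the opposite arrangement was not computed. Does the hydrogen on Ir6 travel ahead of the hydrogen on N3, or do both go at once? At the saddle point the hydride lies nearer to carbon than to the metal but still bridges both, and the proton is on the move.

The lengths and angles give the shape at each point. Ir6-H6 runs from 1.60 Å at the start to 1.90 Å at the transition state, and N3-H3 moves from 1.02 Å at the start to 1.11 Å at the transition state. C4-H6 is 1.25 Å at the saddle point and 1.10 Å at the end, and O1-H3 is 0.99 Å at the end. The saddle-point length of O1-H3 is left out, as the method fixes it less well. At the saddle point the angle Ir6-H6-C4 comes to 152°, and the angle N3-H3-O1 is 164° at the transition state. At the saddle point O1-C4 measures 1.31 Å; it is 1.21 Å at the start and 1.40 Å at the end. At the transition state Ir6-N3 measures 2.10 Å; it is 2.15 Å at the start and 2.00 Å at the end, and at the start Ir6-N5 is 2.12 Å, at the transition state 2.08 Å, at the end 2.00 Å.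

How much energy does the passage cost, and where does it finish? OrbMol v2 aims to copy ωB97M-V/def2-TZVPD; a small network trained at that level on like steps corrected its electronic energies. Zero-point energy is not part of the electronic energies, and a hydrogen moves in this step. Counting starts at the first minimum, in gas-phase electronic energy. The path from the aldehyde complex to the alcohol complex crosses a barrier of 13.5 kcal/mol. The start is one located arrangement of the partners, in one conformer, which need not be the lowest. The end lies 2.2 kcal/mol below the start. This is a single step of the cycle, from a complex treated as already formed.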